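In the bromofuran `Br[c:2]1[cH:7][cH:6]o[cH:8]1` the bromine stands on C2, directly beside the reacting carbon C8, and the second reacting carbon, C6, lies at the other end of the diene, beyond C7. C8 and C6 each carry one hydrogen and are each bonded to the ring oxygen. The thiocarbonyl compound `CC1(C)CC(C)(C)[C:5]1=[S:4]` has a four-membered all-carbon ring. Its reacting atoms are C5 and S4, joined by a double bond, and each ring carbon beside C5 bears two methyl groups. The product side holds one molecule, `CC1(C)CC(C)(C)[C:5]12[C@@H:8]1O[C@@H:6]([CH:7]=[C:2]1Br)[S:4]2`. The step drawn here, read from left to right, is a hetero-Diels-Alder reaction of a diene with a thiocarbonyl compound. Two bonds are new on the product side. C8-C5 forms, which places the thiocarbonyl carbon beside the bromine-bearing ring position; C6-S4 forms at the other end of the diene and joins sulfur to the furan carbon there. No atoms that are bonded on the reactant side come apart. C5-S4 drops to a single bond. C8-C2 drops to a single bond, and C7-C6 drops to a single bond. C2-C7 rises to a double bond. The product has a six-membered ring that holds the sulfur, and the oxygen of the former furan bridges that ring. C5 is now the atom shared by this ring and the carbocycle of the thiocarbonyl compound. C8 and C6 are drawn as stereocentres. Each reaction energy is the difference between the separate, relaxed molecules of the two sides: what the product side has, less what the reactant side has; throughout this class two molecules become one; the geometries, the harmonic frequencies and the energies all come from one level, B3LYP-D3(BJ)/def2-SVP in the gas phase. For this step the calculation gives a reaction energy of -4.5 kcal/mol in electronic energy and of -1.3 kcal/mol with zero-point energy: its correction is +3.2 kcal/mol. Zero-point energy is what vibrations hold even at absolute zero, and the correction is its change from the reactant side to the product side; two molecules end as one, so free motion has turned into further vibrations, and the product side holds more zero-point energy. For the 30,156 computed steps of whatever class in which two molecules become one, the largest with 28 non-hydrogen atoms, the correction has a median of +4.5 kcal/mol, and four in five lie between +3.4 kcal/mol and +5.6 kcal/mol; for a similar step of a class not counted here the rule by the count of molecules says: add 4.5 kcal/mol to its electronic reaction energy; margin 1.1 kcal/mol. That count is mostly of cycloadditions, though, and a whole class of any kind can lie outside its margin. Taken by itself, this class has 160 counted steps with a median correction of +3.9 kcal/mol, and +3.1 kcal/mol to +4.7 kcal/mol holds four in five; this step lies inside that range. With the class known, add 3.9 kcal/mol to a further step's electronic reaction energy to get the one with zero-point energy, with a margin of 0.8 kcal/mol, and at least four in five of the counted corrections lie that near the median; what the margin covers is the correction's spread, not the error of a reaction energy. Here the rule by the count of molecules yields 0.0 kcal/mol and the calculation -1.3 kcal/mol: a gap of 1.3 kcal/mol, outside that rule's margin of 1.1 kcal/mol. The class's rule, worked likewise: -4.5 kcal/mol plus 3.9 kcal/mol gives -0.6 kcal/mol, and that lies 0.7 kcal/mol from the computed -1.3 kcal/mol, inside the class's margin of 0.8 kcal/mol; of the two the class's rule lands nearer.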